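The step as drawn: `c1c(c(O)c2c(OC(C)(C)C=C2)c1)C(/[CH:2]=[CH:4]/c1cc2c(nc1)cccc2)=O.[cH:8]1[cH:1][cH:7]o[cH:3]1>>c1(c2C=CC(C)(C)Oc2ccc1C(=O)[C@@H:2]1[C@H:3]2[CH:8]=[CH:1][C@H:7](O2)[C@H:4]1c1cc2ccccc2nc1)O`.

What sits on the reacting atoms? In the substrate C2 and C4 are joined by a double bond. C2 carries the ketone carbonyl, and the other side of that carbonyl is a benzene ring with a hydroxyl group next to the ketone. C4 carries a quinolinyl group. In the furan, C7 and C3 flank the ring oxygen, while C1 and C8 lie between them and carry only hydrogen.

Which bonds change? The drawing shows a Diels-Alder reaction. Two new bonds form, C4-C7 and C2-C3. C2-C4 becomes single and C1-C8 becomes a double bond. In the product the furan oxygen bridges C7 and C3.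

What should this step cost? The forecaster reasoned that the furan would give up its aromatic stabilization. It judged the enone double bond to be only moderately activated, with a single ketone group. It expected the conjugation at both alkene carbons to be lost at the saddle point. The forecaster reasoned that the two partners would begin bound to each other and that part of this binding would be lost. The forecaster inferred a value for the barrier from these points.

Which new bond should be the shorter at the saddle point? The forecaster reasoned that C7 would attack C4 as the electrophilic end of the enone. It reasoned that charge would flow into the carbonyl group and that C2 would keep enolate-like character. It expected the quinolinyl group to moderate the inequality only in part. The forecaster pictured an unequal transition state with C4-C7 as the shorter bond and C2-C3 as the longer one. OrbMol v2 (a neural network potential) provided both energies and geometries. The potential was trained to match ωB97M-V with def2-TZVPD. A small network taught on like steps at the potential's target DFT level corrected both geometries and energies.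

How long are the two bonds at the saddle point? In the calculation, C4-C7 in the transition structure, 2.12 Å, and C2-C3, 2.10 Å, are about the same. The blind guess of 2.05 Å for C4-C7 at the saddle was 0.07 Å too short. Turning to C2-C3, the forecast of 2.40 Å for C2-C3 ended up 0.30 Å too long.

How far have the bonds changed there? Wiberg bond orders and charges were computed with GFN2-xTB. The transition state has C4-C7 with a bond order of 0.35 at the saddle and C2-C3 with a bond order of 0.38. The alkene bond appears as C2-C4 with a bond order of 1.40. Within the furan ring the computed structure shows C7-C1 with a bond order of 1.31, C1-C8 with a bond order of 1.55 and C8-C3 with a bond order of 1.30.

How high is the barrier? Barriers are counted from the partners' complex, as gas-phase electronic energy. The two partners face a barrier of 29.6 kcal/mol. The blind guess of 27.0 kcal/mol for the barrier came out 2.6 kcal/mol too low. The start is one located arrangement of the partners, in one conformer, which need not be the lowest.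

Where does the step come to rest? For the whole step the calculation returns an energy change of -5.5 kcal/mol between the minima at either end. The carbonyl group on the alkene lies away from the diene (exo), and the other approach is not told here.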